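`[H]/N=[CH:3]/[N:4](O)/[C:2](N)=[N:7]/C`

N7-C3 is the bond to be made and C3-N4 the bond to be broken in the reaction as drawn: `[H]/N=[CH:3]/[N:4](O)/[C:2](N)=[N:7]/C>>[H]/N=[CH:3]/[N:7](C)/[C:2](N)=[N:4]/O`. The steps of one class all share one pattern of changing bonds between the same elements; in this step a carbon-nitrogen bond forms, a carbon-nitrogen bond breaks, a carbon-nitrogen single bond becomes a double bond and a carbon-nitrogen double bond becomes a single bond; the members are steps that start from one molecule, taken from a public data set and computed anew. The class takes in which changing bonds share an atom and leaves out all else in a structure; in size the members go up to 9 non-hydrogen atoms.

What is the reactant? It is one open chain molecule. At its centre stands N4, which carries three single bonds: to C3, to C2 and to a hydroxy group. C2 bears an amino group and a double bond to N7, and N7 bears a methyl group. C3 bears one hydrogen and a double bond to a terminal nitrogen, which carries a hydrogen of its own.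

Which atoms react? Four take part: C3, N4, C2 and N7. C3 is the atom that changes its nitrogen partner, N4 for N7. At the saddle point these four form a ring of four atoms.

What happens between C2 and its two nitrogens? C2-N4 rises to a double bond, and N7-C2 drops to a single bond.

What does each of these nitrogens bear in the product? N7 carries the methyl group, C2 and C3. N4 carries the hydroxy group and C2 alone.

B3LYP-D3(BJ)/def2-SVP, gas phase, for energies, geometries and harmonic frequencies alike; in this class one molecule passes through the saddle point, and both barriers count from the minimum at the reactant end of the path. No vibration is ever at rest; what all of them keep at absolute zero is the zero-point energy, and its change enters the barrier. For this step the calculation gives 34.7 kcal/mol in electronic energy and 33.9 kcal/mol with zero-point energy: its correction is -0.8 kcal/mol. 76 steps counted for the class: a median correction of -2.2 kcal/mol, four in five between -3.1 kcal/mol and -1.5 kcal/mol; this step's correction lies over that range. On a further step of the class take 2.2 kcal/mol off the electronic barrier and keep a margin of 0.9 kcal/mol: that held in at least four of five counted steps. Applied here the rule yields 32.5 kcal/mol, the calculation 33.9 kcal/mol; that leaves 1.4 kcal/mol, which is outside the margin.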